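Look at the step below and ask one thing: how much of its single new bond exists at the top of the climb?

Here is the reaction as drawn: `Fc1c(F)c(F)c(/[CH:1]=[CH:8]/[CH:3]=[CH:4]\[CH:7]=[CH:2]/[CH:9]=[CH2:11])c(F)c1F>>Fc1c(F)c(F)c([C@@H:1]2[CH2:11]\[CH:9]=[CH:2]/[CH:7]=[CH:4]\[CH:3]=[CH:8]/2)c(F)c1F`.

Start by walking along the chain. C1 carries the ring with five fluorines, and from there the carbons run C8, C3, C4, C7, C2, C9 and C11, with C11 a methylene end. You see four double bonds in a row, joined by three single bonds. Now compare the right-hand side. The product has a ring of eight carbons.

What has to happen to get there? One bond forms, C11-C1, and it joins the two ends of the chain. C11-C9, C2-C7, C4-C3 and C8-C1 each drop to a single bond, while C9-C2, C7-C4 and C3-C8 each rise to a double bond. What sits on the two reacting atoms? C1 bears the fluorinated ring and one hydrogen; C11 bears two hydrogens. So two questions are open: how far has the new bond come at the transition state, and does charge shift at either end on the way there?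

Take the distance. The optimised saddle point has C11-C1 measuring 2.25 Å at the transition state, and the path closes with C11-C1 measuring 1.54 Å at the product end of the path. How far is that in terms of bonding? For this, bond orders are Wiberg bond orders in the IAO basis and charges are IAO charges, at B3LYP-D3(BJ)/def2-SVP. The new bond stands at a bond order of 0.34 for C11-C1 at the transition state, and C11-C1 has covered 31% of the way to its product bond order. What about the old chain? At its two ends the calculation has a bond order of 1.49 for C11-C9 and a bond order of 1.40 for C8-C1. The three bonds that become double show a bond order of 1.39 for C9-C2, a bond order of 1.40 for C7-C4 and a bond order of 1.42 for C3-C8. Where between reactant and product does that place the saddle point? This is an early transition state.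

And the charges? The methylene end shows a charge of -0.26 e on C11 at the reactant end of the path and then a charge of -0.24 e on C11 at the transition state. The other end shows a charge of -0.13 e on C1 at the reactant end of the path and then a charge of -0.12 e on C1 at the transition state.

Now for the energies: unless the sentence names something else, read every energy as free energy (harmonic, 1 M) at ωB97X-D/def2-TZVP on geometries from B3LYP-D3(BJ)/def2-SVP in the gas phase and every barrier as measured from the reactant at its lowest located minimum.

As drawn, from left to right, this step is an 8 pi electrocyclic ring closure of an octatetraene.

The barrier is counted from the lowest conformer of the tetraene; the reactant end of the computed path is a coiled form of the chain that lies above that conformer, so a height counted from that end is smaller and is not the barrier of the reaction.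

How high is the climb? The calculation gives a barrier of 18.5 kcal/mol at ωB97X-D/def2-TZVP//B3LYP-D3(BJ)/def2-SVP in the gas phase, in free energy (harmonic, 1 M), above the reactant at its lowest located minimum.

And where does the step end? It ends at a reaction energy of -5.3 kcal/mol at ωB97X-D/def2-TZVP//B3LYP-D3(BJ)/def2-SVP in the gas phase, in free energy (harmonic, 1 M), between the reactant and the product, each at its lowest located minimum.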